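`n1nc(-c2nc(NC(c3[nH]c4c(c3)ccc[n:6]4)=O)ccc2)n(c1)C(C)C.C[CH2:8][Br:4]`

How far apart do N6, C8 and Br4 stand at the transition state of this step: `n1nc(-c2nc(NC(c3[nH]c4c(c3)ccc[n:6]4)=O)ccc2)n(c1)C(C)C.C[CH2:8][Br:4]>>c1nnc(n1C(C)C)-c1cccc(n1)NC(=O)c1[nH]c2[n+:6]([CH2:8]C)cccc2c1.[Br-:4]`? The drawing shows an SN2 attack on an alkyl halide by a pyridine-type nitrogen. The substrate carries a fused pair of rings, one six-membered and one five-membered. N6 is the unsubstituted nitrogen of the six-membered ring, and the ring-fusion carbon next to it is bonded to the nitrogen of the five-membered ring, which bears a hydrogen. The amide group stands on the five-membered ring. In the bromoethane, C8 is a methylene carbon carrying a methyl group, two hydrogens and Br4. One bond forms, N6-C8, and one breaks, C8-Br4. In the product, N6 bears a formal positive charge and the bromine is a bromide anion. On the reactant side, the bromoethane has C8-Br4 of length 1.96 Å at the reactant end; on the product side, the ethylated ring has an N6-C8 distance of 1.48 Å at the path's product end. Between these two pictures lies the saddle point. How long are the two bonds there, and what is the arrangement at C8? The optimised transition state has N6-C8 of length 1.96 Å and C8-Br4 at 2.53 Å at the saddle point, with an angle N6-C8-Br4 of 164° at the saddle point. For the next two questions, charges and Wiberg bond orders were computed with GFN2-xTB. How much bonding do N6-C8 and C8-Br4 show at this saddle point? The computed structure has a bond order of 0.37 for N6-C8 in the transition state and a bond order of 0.51 for C8-Br4. Which partner gives electrons? The substrate has given up charge at the saddle point, and the bromoethane has taken up charge at the saddle point. How high does this saddle point lie? OrbMol v2 (a neural network potential) produced both geometries and energies. Gas-phase electronic energy is meant, counted from the separate molecules, if nothing else is said. The calculation assigns the step a barrier of 26.6 kcal/mol. The barrier belongs to one initial conformer. The potential approximates ωB97M-V with def2-TZVPD.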